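Let us start with what the forecaster could see, and what not. It had the two drawn structures, `[H]/N=C/N=N/C` on the left and `[H]/N=[C-]/[NH+]=N/C` on the right, the list of bonds that change, and the question. It saw no energy, no length and no frequency. You are in the same position for a moment, so look at the drawing yourself: `[H]/N=[CH:3]/[N:1]=[N:8]/C>>[H]/N=[C-:3]/[NH+:1]=[N:8]/C`.

What must happen? H3 sits on C3, and C3 is bonded directly to N1. C3-H3 breaks and N1-H3 forms. N1 carries the double bond to N8, and N8 bears the methyl group. In the product as drawn, C3 has a formal negative charge and N1 a formal positive one.

How did the forecast run from there? The forecaster reasoned that the hydrogen would have to bridge two directly bonded atoms along a bent path with poor overlap. It thought that nothing in the molecule could relay the hydrogen. The forecaster judged that the charge-separated product should lie above the neutral reactant. From that it inferred that the transition state should lean toward the product side. It expected a stretched bond from H3 to carbon, and it expected H3 to stand closer to N1 than to C3. The forecaster concluded that the barrier should be of the kind it associated with unassisted shifts of this sort.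

Now to the calculation, and geometry comes before energy. Where does H3 begin? The optimised reactant has C3-H3 at 1.11 Å at the reactant end of the path. At the saddle point you find C3-H3 at 1.49 Å at the transition state. On this distance, the forecast of 1.38 Å for C3-H3 is 0.11 Å shorter than the calculated value and counts as a hit. And the other side of the bridge? The same structure shows N1-H3 at 1.28 Å. The forecast of 1.28 Å for N1-H3 is exactly the calculated value and counts as a hit. For reference, the path closes with N1-H3 at 1.04 Å at the product end of the path.

Is this really the saddle point of a moving hydrogen? The frequency analysis gives a single imaginary frequency of 1551i cm-1. Within that mode, N1-H3 makes up 61% of the stretching of the two forming and breaking bonds in the imaginary mode, and C3-H3 makes up 39% of the stretching of the two forming and breaking bonds in the imaginary mode.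

Lengths are one measure of how far the bonds have come, and bond orders are another. A word on terms: by bond order is meant the Wiberg bond order in the IAO basis, by charge the IAO charge, at B3LYP-D3(BJ)/def2-SVP. The saddle point has N1-H3 with a bond order of 0.47 at the transition state and C3-H3 with a bond order of 0.30. The neighbouring azo linkage takes part too, with N1-N8 with a bond order of 1.52. Turned into progress, N1-H3 stands at 54% of its change in bond order, and C3-H3 stands at 66% of its change in bond order. You can also ask for one figure over both bonds: on average the two forming and breaking bonds stand at 60% of their change in bond order. As to the course of the path, the path runs in one stage. That brings you to the position of the saddle point along it: the blind forecast that the transition state would be late holds: the transition state is late.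

Do the charges move while H3 crosses? Take C3: the analysis assigns a charge of 0.13 e on C3 at the reactant end of the path and a charge of 0.15 e on C3 at the transition state. On the hydrogen itself there is a charge of 0.10 e on H3 at the reactant end of the path and a charge of 0.17 e on H3 at the transition state. For the receiving nitrogen you read a charge of -0.14 e on N1 at the reactant end of the path and a charge of -0.06 e on N1 at the transition state.

Only now the energies, and a convention must come in front of them: unless something else is named, an energy here is an electronic energy at ωB97M-V/def2-TZVP on geometries from B3LYP-D3(BJ)/def2-SVP in the gas phase, and a barrier is counted from the minimum at the reactant end of the path. How do the two ends of the path compare? The computed minima yield a reaction energy in electronic energy between the minima at the two ends of the path at ωB97M-V/def2-TZVP//B3LYP-D3(BJ)/def2-SVP in the gas phase that comes to 48.9 kcal/mol. How high is the climb to the saddle point? On the level of the geometries themselves the step has a 68.8 kcal/mol barrier in electronic energy above the minimum at the reactant end of the path at B3LYP-D3(BJ)/def2-SVP in the gas phase. A second functional on the same structures leads to a 75.4 kcal/mol barrier in electronic energy above the minimum at the reactant end of the path at M06-2X/def2-TZVP//B3LYP-D3(BJ)/def2-SVP in the gas phase. A third functional on these structures brings a 76.7 kcal/mol barrier in electronic energy above the minimum at the reactant end of the path at ωB97M-V/def2-TZVP//B3LYP-D3(BJ)/def2-SVP in the gas phase. In kilocalories, then, the blind forecast of 65.0 kcal/mol for the barrier in electronic energy above the minimum at the reactant end of the path at ωB97M-V/def2-TZVP//B3LYP-D3(BJ)/def2-SVP in the gas phase lies 11.7 kcal/mol under the calculated value.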